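The step to be read here is `[CuH:3]<-1(<-[CH:2](=[CH2:1]1)Cn1c2c(c(cc(F)c2)F)nc1-c1ccc(-n2ncnc2)cc1)<-[C]1N(CCN1c1c(cc(C)cc1C)C)c1c(cc(C)cc1C)C>>[Cu:3](<-[C]1N(CCN1c1c(cc(C)cc1C)C)c1c(cc(cc1C)C)C)[CH2:1][CH2:2]Cn1c2cc(cc(F)c2nc1-c1ccc(-n2cncn2)cc1)F`. As drawn, C2-H3 forms, and Cu3-H3 and Cu3-C2 break. In kind, the step is an insertion of an alkene into a copper-hydrogen bond that leaves copper on the end carbon. At the start, Cu3 holds H3 and the alkene C1-C2 side-on, with C1 as a terminal methylene carbon. C2 carries a methylene linker that ends in a fused nitrogen heterocycle bearing fluorine substituents and an aryl group with a nitrogen ring at its end. The ligands of Cu3 at the start include a dimesityl imidazolidinylidene carbene. In the product drawing, Cu3 holds that carbene and C1, C1-C2 is a single bond, and the former H3 sits on C2. The drawing leaves several matters open. Did the calculation choose which carbon keeps Cu3? The drawing set the direction of addition, the calculation did not choose it, and the direction with Cu3 on C2 is not told here. Was any rival site in the molecule examined? No other reactive group of the molecule was examined. Which spin state applies along the path? All three points were treated as singlets. The treatment behind the figures comes next. Structures and energies were obtained with OrbMol v2, which is a neural network potential; it was trained to reproduce ωB97M-V/def2-TZVPD, and a small network, taught at that level on copper hydride insertions that leave copper on the inner carbon and on like steps at other metals, but on none that leave copper on the end carbon, corrected both geometries and energies. The shape of the step can now be followed from one point to the next. Cu3-H3 passes from 1.56 Å in the reactant form to 1.63 Å at the saddle point, and Cu3-C2 passes from 2.01 Å in the reactant form to 2.03 Å in the transition state. C2-H3 reads 1.58 Å at the transition state, while C2-C1 is 1.38 Å in the reactant form and 1.44 Å in the transition structure. Bond lengths at the end are left out, as too few were checked. The energies complete the picture. Barriers count from the starting form, in gas-phase electronic energy. The forward path crosses a 13.8 kcal/mol barrier. One initial conformer lies behind the barrier. The second minimum sits 19.7 kcal/mol below the first, and the product form stands behind a return barrier of 33.5 kcal/mol. Zero-point energy is missing from the electronic energies, and a hydrogen moves in this step.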